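`O=c1o[cH:7][cH:8][cH:4][cH:3]1.CO[CH:6]=[CH2:1]>>CO[C@H:6]1[C@@H:3]2C(=O)O[C@@H:7]([CH:8]=[CH:4]2)[CH2:1]1`

`O=c1o[cH:7][cH:8][cH:4][cH:3]1.Cc1ccc([CH:6]=[CH2:1])cc1>>Cc1ccc([C@H:6]2[C@@H:3]3C(=O)O[C@@H:7]([CH:8]=[CH:4]3)[CH2:1]2)cc1`

Read from left to right, both reactions drawn here are of one class: each is a Diels-Alder reaction of a 2-pyrone with an alkene.

The single change between the two structures is the group on C6. The methoxy member carries a methoxy group there, bonded to C6 through its oxygen; the 4-methylphenyl member carries a benzene ring bonded to C6 through one ring carbon, with a methyl group on the ring carbon opposite. The alkene partner of the methoxy member is thus methyl vinyl ether, and that of the 4-methylphenyl member is a styrene with a methyl group on its ring. The other partner is the same pyrone in both members: a six-membered ring of five carbons and one oxygen, with a carbonyl group next to the ring oxygen. Its diene runs through C3, C4, C8 and C7, where C3 stands next to the carbonyl carbon and C7 next to the ring oxygen. The alkene is C6-C1, and C1 is a methylene end. In both members two bonds form, C3-C6 and C7-C1, and no bond breaks. C6-C1 drops to a single bond, C3-C4 and C8-C7 drop to single bonds, and C4-C8 rises to a double bond. The changed group thus stands directly on an atom that gains a bond. Each product is a bridged bicyclic lactone with C3 and C7 as bridgeheads, joined by three bridges: C6 and C1, C4 and C8, and the carbonyl carbon with the ring oxygen.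

The level B3LYP-D3(BJ)/def2-SVP and the gas phase apply to every barrier here; a barrier means, for both members, the height above the separated molecules; a gap is called only where it is larger than 1.0 kcal/mol; one set of geometries, from B3LYP-D3(BJ)/def2-SVP, serves both kinds of energy, and the harmonic frequencies come from there too; 298.15 K and 1 atm, ideal gas, are the conditions of the free energies; from two separated molecules a barrier in free energy also counts the free motion that is lost when the two move as one at the saddle point, which the electronic energy leaves out.

In electronic energy the calculation gives 15.6 kcal/mol for the methoxy member and 13.3 kcal/mol for the 4-methylphenyl member; between the two lies a gap of 2.3 kcal/mol, the 4-methylphenyl member being the lower.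

The methoxy member comes to a barrier of 29.3 kcal/mol in free energy, the 4-methylphenyl member to one of 28.2 kcal/mol; the gap is 1.1 kcal/mol, and the lower barrier is the 4-methylphenyl member's.

With the change of the kind of energy the methoxy member's barrier moves by +13.7 kcal/mol and the 4-methylphenyl member's by +14.9 kcal/mol; the gap, the 4-methylphenyl member's barrier less the methoxy member's, goes from -2.3 kcal/mol to -1.1 kcal/mol: a move of 1.2 kcal/mol.

For the 168 pairs counted in this class, which 123 reactions make up, the same change of the kind of energy moves a barrier by 14.9 kcal/mol in the median and a pair's gap by 0.4 kcal/mol, sizes without sign; eight of ten gaps move by 0.7 kcal/mol or less; the order that is called in electronic energy, in 120 pairs, stands in free energy in 109, is turned round in 1 and is too close to call in 10; the class's count takes in this pair too.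

If a further pair of this class is in question, the gap in free energy is estimated as the gap in electronic energy, plus or minus 0.7 kcal/mol in eight cases of ten; a single barrier is another matter: its median move, 14.9 kcal/mol, is at least twice the gap's, 0.4 kcal/mol; what is counted is what the change of the kind of energy does to a pair's gap, not the error of the harmonic treatment.

Worked on this pair: a move of 1.2 kcal/mol, beyond the allowance of 0.7 kcal/mol; the 4-methylphenyl member has the lower barrier in electronic energy and in free energy alike: the order holds.

How often such an estimate holds was counted on some computed cases of the class; for further cases it may hold less often.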